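`C/[N+:9]([CH2-:7])=[CH:5]/[C:3](C)=O.FC(F)(F)[CH:4]=[CH2:8]>>C[N:9]1[CH2:7][CH2:8][C@@H:4](C(F)(F)F)[C@H:5]1[C:3](C)=O`

`C/[N+:9]([CH2-:7])=[CH:5]/[C:3](C)=O.C[Se][CH:4]=[CH2:8]>>C[Se][C@H:4]1[C@@H:5]([C:3](C)=O)[N:9](C)[CH2:7][CH2:8]1`

The pair shown is made of two reactions of a single class: from left to right as drawn, a 1,3-dipolar cycloaddition of an azomethine ylide to an alkene each time.

The single change between the two structures is the group on C4: the trifluoromethyl member carries a trifluoromethyl group there, bonded through its carbon, and the methylseleno member carries a methylseleno group, bonded through selenium. On the left-hand side of each reaction stand two molecules. One is the ylide, the same in both members: N9 bears a methyl group, a formal positive charge and a double bond to C5, and it is also bonded to C7, a methylene end with a formal negative charge; C5 bears an acetyl group through C3. The other is the alkene, in which C4 is double-bonded to the terminal carbon C8. On the right-hand side stands one molecule with no formal charges, built on a saturated five-membered ring of N9, C7, C8, C4 and C5. Two bonds form in each reaction, C5-C4 and C7-C8, and they close this ring. C4-C8 drops to a single bond, and the carbon-nitrogen double bond of the ylide is a single bond on the right-hand side. The changed group stands directly on C4 on both sides. On the left-hand side, C4 is one end of the alkene double bond; on the right-hand side, it is a ring atom between C5 and C8, so the group sits on one end of the new bond C5-C4.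

A reaction energy is, for both members, the difference between the separate, relaxed molecules of the two sides, left-hand side subtracted from right-hand side; structures are not part of the comparison: reactants and products are those optimised at B3LYP-D3(BJ)/def2-SVP for both levels; the four reaction energies are electronic energies, computed for the gas phase; a difference of 1.0 kcal/mol or less is too close to call; above that, the lower reaction energy is the more negative or less positive one.

Taken at B3LYP-D3(BJ)/def2-SVP, the reaction energy is -54.0 kcal/mol in the trifluoromethyl member's case and -51.4 kcal/mol in the methylseleno member's; the two differ by 2.6 kcal/mol, with the trifluoromethyl member the lower.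

For the reaction energy at ωB97M-V/def2-TZVP the calculation returns -57.8 kcal/mol for the trifluoromethyl member and -56.4 kcal/mol for the methylseleno member, so that the trifluoromethyl member lies 1.4 kcal/mol lower.

Subtracting the trifluoromethyl member's reaction energy from the methylseleno member's gives the energy of a formal exchange: the methylseleno member's reaction forwards, the trifluoromethyl member's backwards.

Between B3LYP-D3(BJ)/def2-SVP and ωB97M-V/def2-TZVP the shifts in reaction energy are -3.8 kcal/mol for the trifluoromethyl member, -5.0 kcal/mol for the methylseleno member; the difference reads +2.6 kcal/mol at B3LYP-D3(BJ)/def2-SVP and +1.4 kcal/mol at ωB97M-V/def2-TZVP and so changes by 1.2 kcal/mol.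

For this class the count runs over 381 pairs, which draw on 354 reactions: the median sizes are 6.8 kcal/mol for the shift of a reaction energy and 0.6 kcal/mol for the change of a difference; in eight pairs out of ten the change stays at 1.3 kcal/mol or less; ranking is possible at B3LYP-D3(BJ)/def2-SVP for 298 pairs: at ωB97M-V/def2-TZVP the ranking comes out the same in 265, opposite in 1, too close to call in 32; this pair is part of that count.

For a pair of the class that was not counted, the difference at B3LYP-D3(BJ)/def2-SVP serves as the estimate at ωB97M-V/def2-TZVP, to within 1.3 kcal/mol eight times out of ten; of the 298 ranked pairs the ranking survives in 265; one reaction energy alone shifts by 6.8 kcal/mol in the median, at least double the 0.6 kcal/mol of a difference; the accuracy of either level is not what these counts test.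

The rule, applied to this pair, misses by 1.2 kcal/mol, within the 1.3 kcal/mol allowed; and the trifluoromethyl member keeps the lower reaction energy from B3LYP-D3(BJ)/def2-SVP to ωB97M-V/def2-TZVP.

How often such an estimate holds was counted on some computed cases of the class; for further cases it may hold less often.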